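The bonds to be made and altered are named by the labels of `C[c:3]1[nH][c:9](O)[cH:1][cH:5]1>>C[C@@:3]12N[C@:9]1(O)[CH:1]=[CH:5]2`: C9-C3 is to be made, while C9-C1, C1-C5 and C3-C5 change their order. A carbon-carbon bond forms, an aromatic carbon-carbon bond becomes a double bond, two aromatic carbon-carbon bonds become single bonds and two aromatic carbon-nitrogen bonds become single bonds: this step and the other members of its class, steps that start from one molecule, taken from two public data sets and computed anew, share this pattern of bonds. The class takes in which changing bonds share an atom and leaves out all else in a structure; in size the members go up to 9 non-hydrogen atoms.

The reactant, `C[c:3]1[cH:5][cH:1][c:9](O)[nH]1`, is a pyrrole: a five-membered ring of four carbons and a nitrogen that carries a hydrogen. C3 and C9 are the two ring carbons bonded to that nitrogen; C3 bears a methyl group and C9 a hydroxy group. C1 and C5 complete the ring, each bearing one hydrogen, with C1 bonded to C9 and C5 bonded to C3. Written with alternating bonds, the ring has double bonds at C9-C1 and C3-C5 and a single bond at C1-C5. C9 and C3 stand opposite each other, with the nitrogen between them on one side and C1 and C5 on the other. C9-C3 forms across the ring. C9-C1 drops to a single bond, C3-C5 drops to a single bond, and C1-C5 rises to a double bond. The product, `C[C@:3]12[CH:5]=[CH:1][C@@:9]1(O)N2`, is bicyclic: a three-membered ring containing the nitrogen is fused to a four-membered carbon ring. The two rings share the new bond. C3 now holds its methyl group beside three ring bonds, C9 its hydroxy group beside three ring bonds, and C1 and C5 each one hydrogen beside the double bond.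

One level throughout, B3LYP-D3(BJ)/def2-SVP, geometries and harmonic frequencies included; 298.15 K, an ideal gas at 1 atm; in this class one molecule passes through the saddle point; each barrier is taken from the minimum at the reactant end of the path. A Gibbs free energy of activation adds to the electronic barrier the changes in zero-point energy, thermal enthalpy and, times minus the temperature, entropy. In electronic energy the barrier is 98.8 kcal/mol, in free energy 96.6 kcal/mol: this step's correction comes to -2.2 kcal/mol. Counted over 58 of the class's steps, the correction has a median of -1.8 kcal/mol; the middle four fifths reach from -2.8 kcal/mol to -0.9 kcal/mol; the step told here lies inside that range. An estimate for a further step of the class: its electronic barrier with 1.8 kcal/mol taken off, give or take 1.0 kcal/mol; at least four counted steps in five bear that out. Here: 98.8 kcal/mol less 1.8 kcal/mol leaves 97.0 kcal/mol, against 96.6 kcal/mol computed: 0.4 kcal/mol apart, inside the margin.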